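Let us put `N[C:3](=O)[N@H+:2](N)[O-:9]` on the board and begin where the forecaster began. On seeing the structures, the forecaster thought of a carbamoyl group that would shift from the positively charged nitrogen to the oxide oxygen next to it. As drawn, N2 bears a hydrogen, an amino group, the carbamoyl carbon C3 and the negatively charged O9. The product is `N[C:3](=O)[O:9][NH:2]N`, where C3 is bonded to O9 and no formal charges are left.

How did the reasoning go from there? The forecaster reasoned that a carbon bonded to a cationic nitrogen should be a good electrophile. It reasoned that the oxide oxygen would be a strong nucleophile within reach of that carbon. The forecaster pictured O9 swinging onto C3 while the bond from nitrogen to carbon would loosen, with the carbon bridging both heteroatoms. The forecaster argued that the carbonyl group would take up electron density from the attacking oxygen, and that the amino group on C3 would stabilise the bridged carbon. From this help, set against a tight ring, the forecaster expected a barrier of middling height. For the geometry, the forecaster thought that the ring would constrain both distances. It reasoned that both changing bonds should therefore be long at the saddle point, with the new bond to oxygen expected to be the longer of the two. The forecaster expected a strongly exothermic step, yet it reasoned that the ring constraint should still leave the transition state central.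

Now we turn to the calculation, and we start with the geometry. The reacting atoms N2, C3 and O9 form a ring of three atoms at the saddle point, and the optimised structure there has a single imaginary frequency of 417i cm-1. We look at the bond to oxygen, where the calculation finds C3-O9 measuring 1.70 Å at the transition state. The forecast of 1.90 Å for C3-O9 is 0.20 Å longer than the calculated value. For reference, the same pair of atoms ends as C3-O9 measuring 1.36 Å at the product end of the path.

The bond from nitrogen to carbon is next on the board. It starts as N2-C3 measuring 1.57 Å at the reactant end of the path, and the saddle point shows N2-C3 measuring 1.54 Å at the transition state. On this distance, the forecast of 1.85 Å for N2-C3 is 0.31 Å longer than the calculated value.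

What about the motion across the top? In the mode itself, C3-O9 makes up 83% of the stretching of the two forming and breaking bonds in the imaginary mode.

Then the energy. We need a convention before we write anything down: barriers are counted from the minimum at the reactant end of the path; unless something else is named they are given in electronic energy, in the gas phase, at ωB97M-V/def2-TZVP//B3LYP-D3(BJ)/def2-SVP. With that fixed, the climb from the reactant comes out as a 16.3 kcal/mol barrier in electronic energy above the minimum at the reactant end of the path at ωB97M-V/def2-TZVP//B3LYP-D3(BJ)/def2-SVP in the gas phase. The blind forecast of 20.0 kcal/mol for the barrier in electronic energy above the minimum at the reactant end of the path at ωB97M-V/def2-TZVP//B3LYP-D3(BJ)/def2-SVP in the gas phase lies 3.7 kcal/mol over the calculated value. On the other side of the saddle point we find a -23.1 kcal/mol reaction energy in electronic energy between the minima at the two ends of the path at ωB97M-V/def2-TZVP//B3LYP-D3(BJ)/def2-SVP in the gas phase.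

The remaining question is where on the path the saddle point sits, and for that we count in bond orders. A word on terms: by bond order is meant the Wiberg bond order in the IAO basis, by charge the IAO charge, at B3LYP-D3(BJ)/def2-SVP. For the bond to oxygen, C3-O9 has made 40% of its change in bond order at the transition state. For the bond to nitrogen, N2-C3 has made 10% of its change in bond order. On average the two forming and breaking bonds stand at 25% of their change in bond order. As to the position of the saddle point, the blind forecast that the transition state would be central does not hold: this is an early transition state.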